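Which groups sit on the reacting atoms? The step as drawn is `N#CC[N:7]1[CH2:5][CH2:9][C:8]1=O>>N#CC[N:7]=[C:8]=O.[CH2:5]=[CH2:9]`.

The step drawn here, read from left to right, is a [2+2] cycloreversion of a beta-lactam to an alkene and an isocyanate.

What does the left side hold? The reactant `N#CC[N:7]1[CH2:5][CH2:9][C:8]1=O` has a four-membered ring. Its ring atoms run N7, C5, C9, C8 and back to N7. N7 carries a cyanomethyl group outside the ring, a methylene carbon bearing the cyano group. C8 carries a doubly bonded oxygen. C5 and C9 are methylene carbons with two hydrogens each.

What stands on the right side? There are two separate molecules: the isocyanate `N#CCN=C=O` and ethene `[CH2:5]=[CH2:9]`. The carbons of ethene are C5 and C9.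

Which bonds are gone and which are new? C9-C8 breaks, and C5-N7 breaks. C9-C5 rises to a double bond, and N7-C8 rises to a double bond.

One set of geometries, optimised at B3LYP-D3(BJ)/def2-SVP, serves both levels; a reaction energy is the difference between the separate, relaxed molecules of the two sides; the energies are electronic, in the gas phase. This step's reaction energy reads 22.1 kcal/mol at B3LYP-D3(BJ)/def2-SVP and 15.5 kcal/mol at B3LYP-D3(BJ)/def2-TZVP; the shift is -6.6 kcal/mol. Over 46 counted steps of this class, the shift has its median at -6.6 kcal/mol; -7.4 kcal/mol to -6.4 kcal/mol holds eight of ten; among those counted, this step lies inside that span. With a further step of this class in hand, the class's rule gives that step's reaction energy at B3LYP-D3(BJ)/def2-TZVP as the one at B3LYP-D3(BJ)/def2-SVP less 6.6 kcal/mol, with a margin of 0.8 kcal/mol (how far that span reaches from its median); such a margin covers the move from one level to the other and says nothing of the error left at the second. On this step 22.1 kcal/mol less 6.6 kcal/mol gives 15.5 kcal/mol, which is the value computed at B3LYP-D3(BJ)/def2-TZVP to the tenth.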